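In `Fc1cccc(-c2ccc[n:2]c2)c1.C[C:9](=[O:7])[O:6][OH:5]>>Fc1cccc(-c2ccc[n+:2]([O-:5])c2)c1.C[C:9]([OH:7])=[O:6]`, you have to make N2-O5 and H5-O7, and you have to break O5-H5 and O5-O6.

The step drawn here, read from left to right, is an oxidation of a pyridine at nitrogen to its N-oxide by a peracid.

What are you looking at on the left? One molecule is a pyridine, a six-membered ring with one nitrogen among its atoms. A fluorophenyl group hangs on one of its ring carbons, and a single ring carbon stands between that carbon and the nitrogen. On the fluorophenyl ring, the fluorine and the link to the pyridine also have a single ring carbon between them. The nitrogen of the pyridine is N2: its two ring neighbours are carbons, and it bears no formal charge.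

And the partner? That is peracetic acid. C9 carries a methyl group, has a double bond to O7 and a single bond to O6, and the chain runs on from O6 to O5 and ends in H5.

What stands on the right? You find two molecules there. One is the N-oxide of the pyridine: O5 passes from O6 to N2, N2 bears a formal positive charge, and O5 bears a formal negative charge. The other is acetic acid. H5 passes from O5 to O7, which makes O7 a hydroxyl oxygen on C9. C9-O7 drops to a single bond, and O6-C9 rises to a double bond.

All energies are electronic energies in the gas phase; reaction energies are differences between the separate, relaxed molecules of the two sides; the geometries come from B3LYP-D3(BJ)/def2-SVP and stay the same at both levels.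

This step's reaction energy reads -25.5 kcal/mol at B3LYP-D3(BJ)/def2-SVP and -24.7 kcal/mol at B3LYP-D3(BJ)/def2-TZVP; that is a shift of +0.8 kcal/mol.

Over 58 counted steps of this class, the median shift is +0.9 kcal/mol, with eight of ten between +0.8 kcal/mol and +1.5 kcal/mol; among those counted, this step lies at the lower end of that span.

With a further step of this class in hand, the estimate of the reaction energy at B3LYP-D3(BJ)/def2-TZVP is the value at B3LYP-D3(BJ)/def2-SVP plus 0.9 kcal/mol, give or take 0.6 kcal/mol, as far as that span reaches from the median; that margin is on the change of level alone.

For this step the rule yields -25.5 kcal/mol plus 0.9 kcal/mol, that is -24.6 kcal/mol, where B3LYP-D3(BJ)/def2-TZVP gives -24.7 kcal/mol; the difference, 0.1 kcal/mol, is inside the margin.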